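A: Start with the groups in `C[CH:5](C)[C@:6](C)(O)[O:2]N>>C[C:5](C)([O:2]N)[C@@H:6](C)O`. C6 carries a methyl group, a hydroxyl group and O2, and O2 carries the amino group. Its neighbour C5 carries two methyl groups and H5.

B: And what has to change?

A: C6-H5 and C5-O2 form, while C5-H5 and C6-O2 break. So H5 and O2 trade places between the two adjacent carbons, and the hydroxyl group stays on C6.

B: Does all of that happen in a single passage, or does the path pause somewhere? And which of the four bonds moves first?

A: On the first point, the path runs in one stage. C5, C6, H5 and O2 make up a ring of four atoms at the transition state.

B: What are the distances in that ring?

A: The optimised structure has C6-H5 at 1.59 Å and C5-O2 at 2.28 Å and C5-H5 at 1.53 Å and C6-O2 at 2.29 Å at the transition state.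

B: Where did the two breaking bonds begin?

A: They begin with C5-H5 at 1.10 Å at the reactant end of the path and C6-O2 at 1.42 Å. The two new bonds end with C6-H5 at 1.11 Å at the product end of the path and C5-O2 at 1.43 Å.

B: How far has each bond come by the saddle point? Distances alone leave that open.

A: For that we turn to bond orders: charges are IAO charges and bond orders are Wiberg bond orders in the IAO basis, at B3LYP-D3(BJ)/def2-SVP. In the calculation, C6-O2 has made 91% of its change in bond order at the transition state, and C5-H5 has made 61% of its change in bond order. On the forming side, C6-H5 has made 34% of its change in bond order, and C5-O2 has made 16% of its change in bond order.

B: Where does that place the saddle point between the two ends?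

A: Here on average the four forming and breaking bonds stand at 51% of their change in bond order, and the saddle point is central.

B: And the sequence?

A: For the oxygen, along the path C6-O2 changes before C5-O2, and for the hydrogen's arrival, along the path C6-O2 changes before C6-H5.

B: What happens to the charge on the two atoms in transit?

A: Compare O2 with a charge of -0.34 e at the reactant end of the path with O2 with a charge of -0.66 e at the transition state. For the hydrogen, compare H5 with a charge of 0.11 e at the reactant end of the path with H5 with a charge of -0.04 e at the transition state.

B: How high is the climb to this structure?

A: First the convention: unless something else is named, an energy here is an electronic energy at ωB97M-V/def2-TZVP on geometries from B3LYP-D3(BJ)/def2-SVP in the gas phase, and a barrier is counted from the minimum at the reactant end of the path. The calculation gives a 98.1 kcal/mol barrier in electronic energy above the minimum at the reactant end of the path at ωB97M-V/def2-TZVP//B3LYP-D3(BJ)/def2-SVP in the gas phase.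

B: And where does the step end?

A: The step closes with a reaction energy of 6.3 kcal/mol in electronic energy between the minima at the two ends of the path at ωB97M-V/def2-TZVP//B3LYP-D3(BJ)/def2-SVP in the gas phase.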